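In the diene `[CH2:1]=[CH:8][C:3](=[CH2:4])F` a fluorine sits on the inner carbon C3, while the two ends, C1 and C4, are plain methylene groups and C8 carries one hydrogen. In the partner `N#C[C:2]#[C:6]C#N` each of the alkyne carbons C2 and C6 bears a cyano group. The product `N#C[C:2]1=[C:6](C#N)[CH2:4][C:3](F)=[CH:8][CH2:1]1` is a ring of six atoms. Two bonds form, C1-C2 and C4-C6. C8-C3 rises to a double bond, while C1-C8 drops to a single bond and C3-C4 drops to a single bond. The triple bond between the alkyne carbons is drawn as a double bond in the product, with both cyano groups still attached.

The forecaster reasoned that two cyano groups should make the alkyne a very reactive, electron-poor partner. It thought that a fluorine on an inner diene carbon would change the diene only slightly, with a small penalty expected from its inductive pull. The barrier was therefore expected to lie somewhat below that of the unsubstituted parent cycloaddition of a diene and an alkene. For the reaction energy the forecaster argued that pi bonds would be traded for two sigma bonds, and it expected additions to alkynes to release more than additions to alkenes.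

A convention comes before any energy: barriers are counted from the separated molecules; unless something else is named they are given in electronic energy, in the gas phase, at ωB97M-V/def2-TZVP//B3LYP-D3(BJ)/def2-SVP. For the saddle point the calculation gives a barrier of 17.4 kcal/mol in electronic energy above the separated molecules at ωB97M-V/def2-TZVP//B3LYP-D3(BJ)/def2-SVP in the gas phase. On the height of the climb, the blind forecast of 17.0 kcal/mol for the barrier in electronic energy above the separated molecules at ωB97M-V/def2-TZVP//B3LYP-D3(BJ)/def2-SVP in the gas phase was 0.4 kcal/mol too low, which counts as a hit. The two sides of the reaction are separated by a -69.9 kcal/mol reaction energy in electronic energy between the separate, relaxed molecules of the two sides at ωB97M-V/def2-TZVP//B3LYP-D3(BJ)/def2-SVP in the gas phase. The blind forecast of -50.0 kcal/mol for the reaction energy in electronic energy between the separate, relaxed molecules of the two sides at ωB97M-V/def2-TZVP//B3LYP-D3(BJ)/def2-SVP in the gas phase was 19.9 kcal/mol too high.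

The same saddle point carries other numbers once the kind of energy changes. As the opening correction, going from electronic energy to electronic energy with zero-point energy at B3LYP-D3(BJ)/def2-SVP in the gas phase moves the barrier, counted from the separated molecules, by 0.8 kcal/mol, which counts as about the same. For the thermal step, going from electronic energy to enthalpy at B3LYP-D3(BJ)/def2-SVP in the gas phase moves the barrier, counted from the separated molecules, by 0.2 kcal/mol, which counts as about the same. With the free energy the picture changes: going from electronic energy to free energy (harmonic, 1 atm) at B3LYP-D3(BJ)/def2-SVP in the gas phase raises the barrier, counted from the separated molecules, by 11.6 kcal/mol. Damping the low modes yields a barrier of 29.4 kcal/mol in free energy (low modes after Grimme, 1 atm) above the separated molecules at ωB97M-V/def2-TZVP//B3LYP-D3(BJ)/def2-SVP in the gas phase. The standard state of a free energy names the concentration or pressure at which every species is taken, which matters whenever two molecules become one. At the molar standard state the step has a barrier of 27.1 kcal/mol in free energy (harmonic, 1 M) above the separated molecules at ωB97M-V/def2-TZVP//B3LYP-D3(BJ)/def2-SVP in the gas phase.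

There remains the starting point of the count. The two partners form a complex on the way to the saddle point, and from it the step shows a barrier of 18.8 kcal/mol in electronic energy above the complex of the two partners at ωB97M-V/def2-TZVP//B3LYP-D3(BJ)/def2-SVP in the gas phase. In free energy that zero gives a barrier of 22.9 kcal/mol in free energy (harmonic, 1 M) above the complex of the two partners at ωB97M-V/def2-TZVP//B3LYP-D3(BJ)/def2-SVP in the gas phase.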